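Question: from the structures alone, how high is the barrier of `[H]/N=C(\C(=O)C/[CH:7]=N/[H])[NH2:4]>>[H]/N=[C:7]1/CC(=O)/C(=N\[H])[NH:4]1.[H][H]`, how far apart do the reacting atoms stand at its saddle point, and what does the calculation give?

The forecaster pictured a ring closure joined to a loss of molecular hydrogen. In the forecaster's view the four changes would take place around a four-centre arrangement set on the closing ring. The forecaster reasoned that such an elimination should be costly, since the two hydrogen atoms would have to come close while both were still partly bound to their heavy atoms. It reasoned that the electrons would have to reorganise in a geometry good neither for a hydride transfer nor for a proton transfer. The forecaster judged the attacking nitrogen a weak nucleophile, since its lone pair was thought to be spread into the neighbouring imine. It thought that the attacked carbon would be only moderately electrophilic. The forecaster argued that the ring closure would relieve nothing and that the product would offer little driving force. The forecaster concluded that the barrier should be high. It expected a late transition state, with the ring bond substantially formed and the bond from nitrogen to hydrogen stretched beyond its normal length.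

Now the structures as drawn. The reactant `[H]/N=C(\C(=O)C/[CH:7]=N/[H])[NH2:4]` carries an amino group, N4 with H4, on one imine carbon. At the other end of the chain, beyond the carbonyl group and a methylene group, stands the imine carbon C7 with its hydrogen H7. In the products `[H]/N=[C:7]1/CC(=O)/C(=N\[H])[NH:4]1` and `[H][H]`, the bond N4-C7 forms and gives a ring of five atoms. The bond H4-H7 forms as well. The bond C7-H7 breaks, and the bond N4-H4 breaks. The reacting atoms N4, C7, H7 and H4 make up a ring of four atoms at the transition state.

For the geometry of that four-membered ring the calculation gives H4-H7 at 1.12 Å and N4-C7 at 1.68 Å and C7-H7 at 1.54 Å and N4-H4 at 1.24 Å at the transition state. A word on the electronic measures: the bond orders are of Wiberg's kind, in the IAO basis and the charges are IAO charges, at B3LYP-D3(BJ)/def2-SVP on the data set's geometries. On the ring bond and the carbon-hydrogen bond: N4-C7 has made 61% of its change in bond order at the transition state, and C7-H7 has made 59% of its change in bond order. On the other two bonds: N4-H4 has made 48% of its change in bond order, and H4-H7 has made 30% of its change in bond order. Over all four, on average the four forming and breaking bonds stand at 49% of their change in bond order. The calculation also gives a synchronicity of 0.86 at the transition state. The two departing hydrogen atoms differ in charge: the calculation gives H7 with a charge of -0.19 e at the transition state and H4 with a charge of 0.23 e.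

The energies come next, and for them what follows is electronic energy at B3LYP-D3/TZVP in the gas phase wherever nothing else is named, with each barrier counted from the reactant as the data set optimised it on its own. The RGD1 data set gives the energies, at B3LYP-D3/TZVP; ours, on the set's geometries, are the bond orders and charges, at B3LYP-D3(BJ)/def2-SVP; the set assigned the saddle point to this reaction with a trained classifier, and it reports no path followed from it at a DFT level. For the forward direction the calculation gives an 88.1 kcal/mol barrier in electronic energy at B3LYP-D3/TZVP in the gas phase (above the reactant as the data set optimised it on its own). Between the two sides it gives a reaction energy in electronic energy at B3LYP-D3/TZVP in the gas phase (between the molecules of the two sides, each as the data set optimised it on its own) that comes to 9.0 kcal/mol. For the back reaction, hydrogen adding to the ring compound, it gives a reverse barrier of 79.1 kcal/mol in electronic energy at B3LYP-D3/TZVP in the gas phase (above the separate products, each as the data set optimised it on its own).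

The verdicts, item by item. On the barrier: the blind forecast of 75.0 kcal/mol for the barrier in electronic energy at B3LYP-D3/TZVP in the gas phase (above the reactant as the data set optimised it on its own) was 13.1 kcal/mol too low. On the ring bond: the blind forecast of 1.65 Å for N4-C7 at the transition state was 0.03 Å too short, which counts as a hit. On the nitrogen-hydrogen bond: the forecast of 1.35 Å for N4-H4 was 0.11 Å too long, which counts as a hit. On the place of the saddle point: the blind forecast that the transition state would be late does not hold: the saddle point is central.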